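`C[C:9](C)(C)[O:2][C@H:1](C)[NH:7]N`

Reacting atoms as drawn: C1 carries a methyl group, a hydrogen, O2 and N7, and it is a stereocentre; O2 links C1 to C9, the quaternary carbon of a tert-butyl group; N7 carries a hydrogen and a terminal amino nitrogen. The whole step: `C[C:9](C)(C)[O:2][C@H:1](C)[NH:7]N>>C[C:9](C)(C)[NH:7]N.C[CH:1]=[O:2]`. The steps classed with this one are steps that start from one molecule, taken from two public data sets and computed anew; they share one pattern of bonds with it: a carbon-nitrogen bond forms, a carbon-nitrogen bond breaks, a carbon-oxygen bond breaks and a carbon-oxygen single bond becomes a double bond. For the class it counts which bonds change and which of them share an atom, nothing else in the molecule; no member has more than 10 non-hydrogen atoms.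

The reactant is a single molecule in which C1 carries both an ether oxygen and a hydrazine nitrogen. Two molecules come out of it, tert-butylhydrazine and acetaldehyde. All four bonds that change lie among C9, O2, C1 and N7. To reach acetaldehyde, O2 has to lose C9 and C1 has to lose N7: C9-O2 breaks and C1-N7 breaks, and C1-O2 rises to a double bond. To reach tert-butylhydrazine, C9 has to end up on N7: C9-N7 forms. At the saddle point the reacting atoms form a ring of four atoms, in the order C9, O2, C1, N7. New in the products: N7 bears the tert-butyl group, and C1 is a carbonyl carbon, with a methyl group and a hydrogen beside O2, and no longer a stereocentre.

Both barriers count from the minimum at the reactant end of the path, at B3LYP-D3(BJ)/def2-SVP in the gas phase, with geometries and harmonic frequencies of that level; in this class one molecule passes through the saddle point. The zero-point energy is the vibrational energy left at absolute zero; the saddle point's share less the starting point's is added to the electronic barrier. This step's barrier: 63.0 kcal/mol in electronic energy, 60.6 kcal/mol with zero-point energy; the correction is -2.4 kcal/mol. Among 123 steps of this class the correction runs from -2.9 kcal/mol to -1.2 kcal/mol in four cases of five, with -1.9 kcal/mol as its median; the step told here lies inside that range. For a further step of the class: its electronic barrier less 1.9 kcal/mol, margin 1.0 kcal/mol: enough in at least four of five counted steps. Here: 63.0 kcal/mol less 1.9 kcal/mol leaves 61.1 kcal/mol, against 60.6 kcal/mol computed: 0.5 kcal/mol apart, inside the margin.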